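`C=C/[CH:4]=[C:1](c1ccccc1)\[CH:5]=[CH:9]/[CH3:3]`

Two bonds to hydrogen change: H3-C4 forms and H3-C3 breaks. H3 leaves the methyl group at C3 and arrives on C4, the carbon that carries the vinyl group in `C=C/[CH:4]=[C:1](\[CH:5]=[CH:9]/[CH3:3])c1ccccc1`. Between these two carbons lies the chain C9, C5, C1, with the phenyl ring on C1, and its bonds change as well: C3-C9 rises to a double bond, C9-C5 drops to a single bond, C5-C1 rises to a double bond and C1-C4 drops to a single bond. The product is `[CH2:3]=[CH:9]/[CH:5]=[C:1](\[CH2:4]C=C)c1ccccc1`, with a methylene end at C3.

The saddle point of this step and the minima on both sides were optimised at B3LYP-D3(BJ)/def2-SVP. Every other level below is a single point on those geometries. Two questions are open: how high is the barrier at each level, and what is the reaction energy there?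

What does the geometry's own level give? Barriers are counted from the reactant at its lowest located minimum; unless something else is named they are given in electronic energy, in the gas phase, at B3LYP-D3(BJ)/def2-SVP. For this hydrogen shift the calculation finds a barrier of 37.4 kcal/mol in electronic energy above the reactant at its lowest located minimum at B3LYP-D3(BJ)/def2-SVP in the gas phase. The two sides of the reaction are separated by a reaction energy in electronic energy between the separate, relaxed molecules of the two sides at B3LYP-D3(BJ)/def2-SVP in the gas phase that comes to 5.7 kcal/mol.

What does PBE0-D3(BJ)/def2-SVP make of this saddle point? Its single point yields a barrier of 35.6 kcal/mol in electronic energy above the reactant at its lowest located minimum at PBE0-D3(BJ)/def2-SVP//B3LYP-D3(BJ)/def2-SVP in the gas phase. For the two sides it yields a reaction energy in electronic energy between the separate, relaxed molecules of the two sides at PBE0-D3(BJ)/def2-SVP//B3LYP-D3(BJ)/def2-SVP in the gas phase that comes to 5.9 kcal/mol. As a shift, going from B3LYP-D3(BJ)/def2-SVP to PBE0-D3(BJ)/def2-SVP//B3LYP-D3(BJ)/def2-SVP, in electronic energy in the gas phase, lowers the barrier, counted from the reactant at its lowest located minimum, by 1.9 kcal/mol.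

The next level changes one thing, the basis set. What stands at PBE0-D3(BJ)/def2-TZVP? The step there has a barrier of 36.4 kcal/mol in electronic energy above the reactant at its lowest located minimum at PBE0-D3(BJ)/def2-TZVP//B3LYP-D3(BJ)/def2-SVP in the gas phase. Its two sides show a reaction energy in electronic energy between the separate, relaxed molecules of the two sides at PBE0-D3(BJ)/def2-TZVP//B3LYP-D3(BJ)/def2-SVP in the gas phase that comes to 5.3 kcal/mol. Going from B3LYP-D3(BJ)/def2-SVP to PBE0-D3(BJ)/def2-TZVP//B3LYP-D3(BJ)/def2-SVP, in electronic energy in the gas phase, lowers the barrier, counted from the reactant at its lowest located minimum, by 1.1 kcal/mol.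

The level after that keeps this basis set and changes the functional. What does ωB97M-V/def2-TZVP give? Its single point yields a barrier of 40.4 kcal/mol in electronic energy above the reactant at its lowest located minimum at ωB97M-V/def2-TZVP//B3LYP-D3(BJ)/def2-SVP in the gas phase. For the two sides the calculation has a reaction energy in electronic energy between the separate, relaxed molecules of the two sides at ωB97M-V/def2-TZVP//B3LYP-D3(BJ)/def2-SVP in the gas phase that comes to 4.1 kcal/mol. Going from B3LYP-D3(BJ)/def2-SVP to ωB97M-V/def2-TZVP//B3LYP-D3(BJ)/def2-SVP, in electronic energy in the gas phase, raises the barrier, counted from the reactant at its lowest located minimum, by 3.0 kcal/mol.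

One level remains, with another functional and another basis set. What does ωB97X-D/6-311+G(d,p) give? Here the step has a barrier of 40.0 kcal/mol in electronic energy above the reactant at its lowest located minimum at ωB97X-D/6-311+G(d,p)//B3LYP-D3(BJ)/def2-SVP in the gas phase. Its two sides show a reaction energy in electronic energy between the separate, relaxed molecules of the two sides at ωB97X-D/6-311+G(d,p)//B3LYP-D3(BJ)/def2-SVP in the gas phase that comes to 4.6 kcal/mol. Going from B3LYP-D3(BJ)/def2-SVP to ωB97X-D/6-311+G(d,p)//B3LYP-D3(BJ)/def2-SVP, in electronic energy in the gas phase, raises the barrier, counted from the reactant at its lowest located minimum, by 2.5 kcal/mol.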